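Let us put the step on the board: `COC(OC)[C:4]1=[C:10](C(F)(F)F)[O:2][C:8](=[O:9])[C:7]1=[O:3]>>COC(OC)[C:4]([C:10](C(F)(F)F)=[O:2])=[C:7]=[O:3].[C-:8]#[O+:9]`.

The forecaster thought first of C8 and C7 as two carbonyl carbons side by side. It reasoned that their bond would be long and weak already in the reactant.

Let us read the drawing with that in mind. On the left we count a five-membered ring: C4, C10, O2, C8 and C7. C8 carries O9 and C7 carries O3, each as a carbonyl oxygen. The dimethoxymethyl group stands on C4 and the trifluoromethyl group on C10. On the right C8 has gone off with O9 as carbon monoxide, so O2-C8 and C8-C7 both break. What stays is an open chain in which O2-C10 rises to a double bond, C4-C10 drops to a single bond and C7-C4 rises to a double bond, while in the carbon monoxide C8-O9 rises to a triple bond. The step drawn here, read from left to right, is a loss of carbon monoxide from a furan-2,3-dione to an alpha-oxoketene.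

Back to the forecaster, and to what each breaking bond should look like at the top of the path. The forecaster expected C8-C7 to be the more advanced of the two at the transition state. It assumed that O2-C8 would lag and be only moderately elongated. It reasoned that the trifluoromethyl group on C10 would make O2 a poorer donor toward C8, and that this would ease cleavage of O2-C8. The forecaster judged that repulsion between the two carbonyl groups would make the step accessible. From that it inferred a figure for the barrier. The forecaster pictured the transition state roughly midway along the path. The carbon monoxide unit would be still clearly bound on one side and on its way out on the other.

Now we turn to the calculation, and we take the geometry to begin with. It locates a saddle point with a single imaginary frequency of 294i cm-1, and the path has a single stage. Let us take the carbon-carbon bond between the carbonyl pair. On the board we write C8-C7 measuring 1.56 Å at the reactant end of the path. Next to it goes C8-C7 measuring 2.02 Å at the transition state. The forecast of 2.05 Å for C8-C7 was 0.03 Å too long, which counts as a hit.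

The carbon-oxygen bond on the other side of C8 gets the same treatment, and we write O2-C8 measuring 1.39 Å at the reactant end of the path. Beside that comes O2-C8 measuring 2.08 Å at the transition state. The forecast of 1.80 Å for O2-C8 was 0.28 Å too short.

Next we ask how far the bonds have come, and a word on terms belongs here: by bond order is meant the Wiberg bond order in the IAO basis, by charge the IAO charge, at B3LYP-D3(BJ)/def2-SVP. The pair holding C8 in the ring shows an O2-C8 bond order of 0.23 at the transition state and a C8-C7 bond order of 0.40. The rest of the frame has an O2-C10 bond order of 1.60, a C7-C4 bond order of 1.36 and a C4-C10 bond order of 1.24. On the departing unit and the ketene end we note a C8-O9 bond order of 2.41 and a C7-O3 bond order of 1.97. For the carbon that leaves we write 0.47 e on C8 at the reactant end of the path and then 0.30 e on C8 at the transition state. O2-C8 has made 77% of its change in bond order, and C8-C7 has made 54% of its change in bond order. The forecast that C8-C7 would be the more advanced of the two does not hold: O2-C8 is ahead. The two breaking bonds have made 65% of their change in bond order on average. The blind forecast that the transition state would be central does not hold: this is a late transition state.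

The imaginary mode gives another view of the same pair: of the stretching of the two breaking bonds in the imaginary mode, C8-C7 makes up 66%. One number for the balance between them is a synchronicity of 0.83 at the transition state.

That leaves the height of the climb, and the convention comes here: unless something else is named, an energy here is a free energy (harmonic, 1 atm) at ωB97M-V/def2-TZVP on geometries from B3LYP-D3(BJ)/def2-SVP in the gas phase, and a barrier is counted from the minimum at the reactant end of the path. Across the whole step the calculation has a -1.6 kcal/mol reaction energy in free energy (harmonic, 1 atm) between the minima at the two ends of the path at ωB97M-V/def2-TZVP//B3LYP-D3(BJ)/def2-SVP in the gas phase. For the climb itself we set the methods side by side. On the geometries optimised at B3LYP-D3(BJ)/def2-SVP, the saddle point's and those of the minima on both sides, the barrier in free energy (harmonic, 1 atm) above the minimum at the reactant end of the path in the gas phase comes to 22.4 kcal/mol at B3LYP-D3(BJ)/def2-SVP, 20.9 kcal/mol at B3LYP-D3(BJ)/6-31G(d), 18.9 kcal/mol at B3LYP-D3(BJ)/def2-TZVP, 28.5 kcal/mol at PBE0-D3(BJ)/def2-SVP and 22.4 kcal/mol at ωB97M-V/def2-TZVP. The blind forecast of 28.0 kcal/mol for the barrier in free energy (harmonic, 1 atm) above the minimum at the reactant end of the path at ωB97M-V/def2-TZVP//B3LYP-D3(BJ)/def2-SVP in the gas phase was 5.6 kcal/mol too high.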